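`C[N:1](C)C.N#Cc1ccc([CH2:5][Br:3])cc1`

Three methyl groups sit on N1 of the amine `CN(C)C`, and nothing else is bonded to that nitrogen. In the partner `N#Cc1ccc([CH2:5][Br:3])cc1`, C5 is a methylene carbon that bears Br3 on one side and a benzene ring on the other, and the ring carries a cyano group in the para position. The whole step is drawn as `C[N:1](C)C.N#Cc1ccc([CH2:5][Br:3])cc1>>C[N+:1](C)(C)[CH2:5]c1ccc(C#N)cc1.[Br-:3]`. As drawn, from left to right, this step is a Menshutkin reaction (an amine with an alkyl halide). N1 is neutral on the left and carries a formal positive charge on the right, where Br3 stands alone as bromide. Two neutral molecules thus give a cation and an anion. In the same step, N1-C5 forms and C5-Br3 breaks.

From these structures the forecaster reasoned that both bonds would change in one event through a single transition state with no intermediate on either side. The forecaster expected C5-Br3 to change before N1-C5. The forecaster argued that charge would have to be well developed before solvation paid it back, so the transition state should sit near the middle of the path. The forecaster reasoned that three methyl groups would leave N1 a strong and compact nucleophile, and that the ring at C5 and the bromide leaving group should lower the barrier.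

From here on the calculation speaks. The level is B3LYP-D3(BJ)/ma-def2-SVP (with p functions on hydrogen) in a conductor-like polarizable continuum model of acetonitrile and the energies are given in electronic energy, unless something else is named; a barrier is counted from the complex of the two partners; the geometries were optimised in that medium too. The bond orders are of Wiberg's kind, in the IAO basis. The blind forecast that the path would run in one stage holds: the path runs in one stage.

Where does the transition state lie? The transition state lies at 35% of the stretch of the path in which the bonds change. The bonds to look at there are N1-C5 and C5-Br3. 35% into the stretch of the path in which the bonds change, the electronic energy at B3LYP-D3(BJ)/ma-def2-SVP (with p functions on hydrogen) in a conductor-like polarizable continuum model of acetonitrile stands at 4.9 kcal/mol above the complex of the two partners; N1-C5 is 2.37 Å long (bond order 0.23), C5-Br3 is 2.41 Å long (0.51). This saddle point carries a 10.8 kcal/mol barrier in electronic energy above the complex of the two partners at ωB97M-V/def2-TZVP//B3LYP-D3(BJ)/ma-def2-SVP (with p functions on hydrogen) in a conductor-like polarizable continuum model of acetonitrile. It also carries a 4.9 kcal/mol barrier in electronic energy above the complex of the two partners at B3LYP-D3(BJ)/ma-def2-SVP (with p functions on hydrogen) in a conductor-like polarizable continuum model of acetonitrile. The blind forecast of 21.0 kcal/mol for the barrier in electronic energy above the complex of the two partners at B3LYP-D3(BJ)/ma-def2-SVP (with p functions on hydrogen) in a conductor-like polarizable continuum model of acetonitrile was 16.1 kcal/mol too high. For the place of the saddle point on the path, the blind forecast that the transition state would be central does not hold: judged by how far the bond changes have come at the transition state, 34% on average (under 40% early, over 60% late), the transition state is early; the per cent of the stretch says where it lies on the way, which is another measure.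

Do the two bonds change together or one after the other? N1-C5 reaches half of its change at 58% of the stretch of the path in which the bonds change, and C5-Br3 reaches half of its change at 40% of that stretch. The blind forecast that C5-Br3 would change before N1-C5 along the path has the numbers leaning in its favour: they put C5-Br3 ahead, though not by enough on every measure for a firm call.

The same two bonds, N1-C5 and C5-Br3, are the ones to read at a second point of the path. 75% into the stretch of the path in which the bonds change, the electronic energy at B3LYP-D3(BJ)/ma-def2-SVP (with p functions on hydrogen) in a conductor-like polarizable continuum model of acetonitrile stands at 5.2 kcal/mol below the complex of the two partners; N1-C5 is 1.92 Å long (bond order 0.64), C5-Br3 is 2.80 Å long (0.12). At 75% of that stretch the path is not yet at its end: the energy there lies 20.5 kcal/mol above the minimum at the product end of the path. The calculation gives a -25.7 kcal/mol reaction energy in electronic energy between the minima at the two ends of the path at B3LYP-D3(BJ)/ma-def2-SVP (with p functions on hydrogen) in a conductor-like polarizable continuum model of acetonitrile.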